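What happens to the barrier of `C#C[C@H](C=O)[CH2:8][OH:9]>>[H][H].C#CC(C=O)[CH:8]=[O:9]` when the kind of calculation changes, and how far can I carry that to a next step of the same kind?

Start with the bonds: H9-H8 has to be made, C8-H8 and O9-H9 have to be broken, and O9-C8 rises to a double bond. What changes in this step is this: a hydrogen-hydrogen bond forms, a carbon-hydrogen bond breaks, a hydrogen-oxygen bond breaks and a carbon-oxygen single bond becomes a double bond; the class of this step holds steps that start from one molecule, taken from two public data sets and computed anew, that share one pattern of such changes with it. Of a structure only the changing bonds, and which of them have an atom in common, decide on membership; 9 non-hydrogen atoms is the largest member's size.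

The reactant is an open-chain alcohol with an aldehyde group at its other end. C8 is its methylene carbon: it bears H8, a second hydrogen and the hydroxyl oxygen O9, and O9 bears H9. The neighbour of C8 is a stereocentre that carries one hydrogen, a formyl group and an ethynyl group. At the saddle point the reacting atoms form a ring of four atoms: C8, H8, H9 and O9. Two molecules come out of the step. One is molecular hydrogen. The other is a dialdehyde, in which C8 is a formyl carbon with one hydrogen and O9 is its carbonyl oxygen. The carbon next to C8 now carries two like formyl groups and is drawn with no stereocentre.

Gas phase, electronic energies, barriers from the minimum at the reactant end of the path; the geometries come from B3LYP-D3(BJ)/def2-SVP. -0.5 kcal/mol: by so much this step's barrier moves from B3LYP/def2-SVP, 91.0 kcal/mol, to B3LYP-D3(BJ)/def2-SVP, 90.5 kcal/mol. Eight of ten of the 106 steps of its class computed alike show a move between -1.0 kcal/mol and -0.3 kcal/mol, with a median of -0.5 kcal/mol: this step lies inside that span. The class's median move is small, -0.5 kcal/mol, so it is the allowance that counts; what carries over to a next step computed alike is the barrier at B3LYP/def2-SVP plus the class's median, with an allowance of 0.5 kcal/mol, as an estimate of the barrier at B3LYP-D3(BJ)/def2-SVP: it held in eight of ten or more of these steps. Left as it stands, this step's 91.0 kcal/mol at B3LYP/def2-SVP lies 0.5 kcal/mol from its barrier at B3LYP-D3(BJ)/def2-SVP; adding the median gives 90.5 kcal/mol and leaves 0.0 kcal/mol: within the allowance. This step belongs to the 106 steps counted.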